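Bonds form and break across a ketone and an iridium hydride complex in this step: `c1cc2c(cc1[C:3](CCCC1CC1)=[O:1])CCO2.[IrH+:5]<-1<-2<-3<-45(<-[NH2:4]CC[N:6]5S(=O)(C)=O)<-[c]5(C)[c-]1([c]4(C)[c]2(C)[c]53C)C>>c1cc2c(cc1[C@@H:3](CCCC1CC1)[OH:1])CCO2.[Ir+:5]<-1<-2<-3<-45(<-[c]6([c-]4([c]1(C)[c]2([c]36C)C)C)C)[N:6](CC[NH:4]5)S(=O)(=O)C`. As drawn, C3-H5 and O1-H4 form, and Ir5-H5 and N4-H4 break. What happens here is the reduction of a carbonyl group by an iridium hydride and the amine bound beside it. The ketone carbon C3 joins a benzene ring, itself fused to a dihydrofuran ring, on one side and a chain of methylene groups ending in a cyclopropyl ring on the other. The source of both energies and geometries is the neural network potential OrbMol v2. At the start Ir5 holds pentamethylcyclopentadienyl and a mesylated ethylenediamine. In that chelate, N4 is the amine end and carries H4 among its hydrogens, while N6 is the end bearing the sulfonyl group, and an ethylene bridge joins the two nitrogens into a five-membered ring with Ir5. The whole is neutral, as the charges drawn on the metal and on its ring cancel. At the start and at the end the two molecules form one complex. The final drawing shows a secondary alcohol at C3, given with one configuration, and Ir5 holding its ring ligand and its chelate.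

The drawing leaves several questions open. How do the two hydrogens stand before the step? Ir5-H5 is 1.60 Å before the step and 1.92 Å at the transition state. Before the step N4-H4 is 1.02 Å, at the transition state 1.15 Å. Do they travel in unison, or does one run ahead of the other? The hydride still bridges metal and carbon at the saddle point, nearer to carbon, while the proton is on the move. At the transition state C3-H5 is 1.23 Å, after the step 1.10 Å. Where does the proton finish? After the step O1-H4 is 0.98 Å. No length is given for O1-H4 in the transition structure, where the method is less sure. What happens to the carbonyl bond along the way? O1-C3 goes from 1.22 Å before the step to 1.33 Å in the transition state and to 1.41 Å after the step. How straight are the two paths of transfer? The angle Ir5-H5-C3 measures 153° in the transition structure, and at the transition state the angle N4-H4-O1 comes to 165°. Does the chelate stay still around the metal? At the transition state Ir5-N4 measures 2.10 Å; it is 2.15 Å before the step and 2.00 Å after the step. Ir5-N6 is 2.12 Å before the step, 2.07 Å in the transition structure and 2.00 Å after the step.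

What does the step cost in energy, and where does it end? OrbMol v2 aims to copy ωB97M-V/def2-TZVPD, and a small network taught at this level on like steps corrected the electronic energies. Zero-point energy is not part of the electronic energies, while a hydrogen moves in this step. Barriers are counted from the starting minimum, as gas-phase electronic energy. The forward path takes a climb of 25.1 kcal/mol to the saddle point. The barrier starts from a single arrangement and conformer of the partners, and a lower one is not ruled out. Counted from the start, the final form is 11.6 kcal/mol higher. From there, the alcohol complex faces a barrier that comes to 13.5 kcal/mol for the way back.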